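In `N#C[C:5]1(C#N)[CH2:7][N:9]1c1ccc(-c2ncco2)cc1>>N#C[C-:5](C#N)[N+:9](c1ccc(-c2ncco2)cc1)=[CH2:7]` the bond to break is C5-C7, which opens the three-membered ring, and N9-C7 rises to a double bond. The reactant is an aziridine, a saturated three-membered ring of two carbons and one nitrogen, in which C5 and C7 are the carbons and N9 is the nitrogen. As drawn, the molecule carries no formal charge. C5 is a ring carbon with no hydrogen, and its two remaining bonds go to two cyano groups, each attached through its carbon. C7 is the ring methylene, with two hydrogens and no other substituent. N9 is a tertiary nitrogen: besides its two ring bonds, it has a third bond to a benzene ring. That benzene ring carries a second substituent para to N9, an oxazole ring. The oxazole is a five-membered ring with one oxygen and one nitrogen, attached to the benzene ring through the carbon that lies between these two heteroatoms. In the product, C5, N9 and C7 form an open chain with N9 in the middle. N9 bears a formal positive charge, C5 bears a formal negative charge, and C7 is a methylene end.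

For this reaction's class there is a card (the numbers of one class's reactions, counted together), made from 49 reactions that we computed ourselves; as drawn, each is a ring opening of an aziridine to an azomethine ylide; these reactions all start from an aziridine-2,2-dicarbonitrile with an aryl or hetaryl group on nitrogen. At ωB97M-V/def2-TZVP//B3LYP-D3(BJ)/def2-SVP in the gas phase, all energies are electronic; a barrier counts from the minimum at the reactant end of the path. On the card the middle eight tenths of the barriers run from 32.1 kcal/mol to 33.5 kcal/mol, around a median of 32.6 kcal/mol. Estimating each member by the median of all the others gives a mean absolute error of 0.6 kcal/mol, and 98% of the members come out within two kcal/mol. Estimated from the other members alone, this reaction's barrier is 32.6 kcal/mol. The barrier that the calculation finds for this reaction is 32.5 kcal/mol. Of the card's barriers eight in ten fill a range, and this one lies inside it. The estimate is 0.1 kcal/mol too high; this miss is smaller than the card's mean error, 0.6 kcal/mol. At the saddle point, the card has C5-C7 between 2.00 Å and 2.02 Å in eight of ten reactions and estimates 2.01 Å; calculated: 2.01 Å.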